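Let us begin with what stays the same in both reactions: the reacting core. We draw one reaction whole, `COC(=O)CC[C@@H:8]([CH2:4]C)[O:7][C:3](SC)=[S:2]>>COC(=O)CC/[CH:8]=[CH:4]\C.CS[C:3](=[O:7])[SH:2]`, and beside it the reactant of the other, `CS[C:3]([O:7][C@H:8](Cc1ccco1)[CH2:4]C)=[S:2]`. Reading the labels, we find the same set of atoms in each drawing. C4 carries H4 and a methyl group, C8 carries O7, and O7 is joined to C3, which bears S2 and a methylthio group. H4-S2 forms, H4-C4 breaks and C8-O7 breaks. C4-C8 rises to a double bond, O7-C3 rises to a double bond, and C3-S2 drops to a single bond. At the transition state the reacting atoms form a ring of six atoms in both reactions.

Now the one change. C8 carries a methylene, and on that methylene hangs either the (methoxycarbonyl)methyl group or the 2-furyl group. Neither group stands on an atom that gains or loses a bond, but each stands on the neighbour of one.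

That leaves us with a few open questions. Does a group at this remove reach the barrier at all? Does it touch the balance among the bonds at the transition state? Does it touch the charge on the sulfur that takes up the hydrogen? And where does each step end?

We begin with the barrier. What follows is electronic energy at ωB97M-V/def2-TZVP on geometries from B3LYP-D3(BJ)/def2-SVP in the gas phase, with each barrier counted from the reactant at its lowest located minimum, wherever nothing else is named. In the calculation, going from the (methoxycarbonyl)methyl member to the 2-furyl member raises the barrier in electronic energy above the reactant at its lowest located minimum at ωB97M-V/def2-TZVP//B3LYP-D3(BJ)/def2-SVP in the gas phase by 2.8 kcal/mol, from 41.1 kcal/mol to 43.9 kcal/mol.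

Next we look at the transition states themselves. The bond orders are of Wiberg's kind, in the IAO basis and the charges are IAO charges, at B3LYP-D3(BJ)/def2-SVP. Where on the path do they stand? Here the transition state is central in both members.

The methylene with the varied group stands on C8, and C8-O7 is the bond at that atom. The next thing to ask is where C8-O7 stands beside the two bonds at H4. At the transition state of the (methoxycarbonyl)methyl member, C8-O7 is further along than H4-S2, and at the transition state of the (methoxycarbonyl)methyl member, H4-C4 is less advanced than C8-O7. We put the same two questions to the 2-furyl member. C8-O7 is further along than H4-S2 at the transition state of the 2-furyl member, and at the transition state of the 2-furyl member, H4-C4 is less advanced than C8-O7.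

Now S2, the atom that receives H4: what charge does it carry? The charge on S2 at the transition state of the (methoxycarbonyl)methyl member, -0.24 e, is more negative than that at the transition state of the 2-furyl member, -0.21 e. For the remaining measures of the saddle point, the two members are about the same in the mean share of their change in bond order that the three forming and breaking bonds have made, the charge on H4, the charge on C4, the charge on C8, the charge on O7 and the synchronicity, all at the transition state.

Where does each step end? We go to the right-hand side of the drawn reaction, the two separate product molecules. The reaction energy in electronic energy between the separate, relaxed molecules of the two sides at ωB97M-V/def2-TZVP//B3LYP-D3(BJ)/def2-SVP in the gas phase for the (methoxycarbonyl)methyl member, 15.6 kcal/mol, and that for the 2-furyl member, 16.5 kcal/mol, are about the same.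

One comparison remains: how do the two barriers stand on the energies of the geometry calculation itself? Computed that way, the barrier in electronic energy above the reactant at its lowest located minimum at B3LYP-D3(BJ)/def2-SVP in the gas phase for the 2-furyl member, 38.5 kcal/mol, is higher than that for the (methoxycarbonyl)methyl member, 36.3 kcal/mol.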